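Which bonds have to be made and broken between the named atoms of `CC(C)[N:9]=[C:3]=O.O=[CH2:4]>>CC(C)[NH:9][C:3](=O)[CH:4]=O`? The steps classed with this one are steps that start from two molecules, taken from a public data set and computed anew; they share one pattern of bonds with it: a carbon-carbon bond forms, a hydrogen-nitrogen bond forms, a carbon-hydrogen bond breaks and a carbon-nitrogen double bond becomes a single bond. For the class it counts which bonds change and which of them share an atom, nothing else in the molecules; no member has more than 10 non-hydrogen atoms.

Now look at the two molecules with me. On the left you have an isocyanate: N9 carries an isopropyl group and a double bond to C3, and C3 carries that double bond to N9 and a second double bond to oxygen. Its partner is formaldehyde: C4 has a double bond to oxygen and two hydrogens, and one of those two hydrogens is H4.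

What has to happen at C4? C4-H4 breaks, and C4 takes the isocyanate carbon as a new neighbour: C3-C4 forms. Where does H4 end up? On nitrogen, where N9-H4 forms, and N9-C3 drops to a single bond. How many atoms make up the ring at the saddle point? Four: C3, C4, H4 and N9.

What is new in the product? It is an amide: N9 now bears the former H4, and C3 now bears C4. C4 is now an aldehyde carbon, with its oxygen, C3 and one remaining hydrogen.

Barriers from the separated molecules, in electronic energy, in the gas phase, on geometries optimised at B3LYP-D3(BJ)/def2-SVP. This step's barrier is 67.9 kcal/mol at B3LYP/def2-SVP and 64.9 kcal/mol at B3LYP-D3(BJ)/def2-SVP: it moves by -3.0 kcal/mol. The class's own record, 76 steps computed alike: a median move of -4.4 kcal/mol, eight of ten from -6.0 kcal/mol to -3.3 kcal/mol: this step lies over the upper end of that span. To estimate the barrier at B3LYP-D3(BJ)/def2-SVP of a next step computed alike, take its barrier at B3LYP/def2-SVP, add the median of the class and keep 1.6 kcal/mol as allowance; eight of ten or more of the counted steps lay inside. This step itself: 67.9 kcal/mol at B3LYP/def2-SVP against 64.9 kcal/mol at B3LYP-D3(BJ)/def2-SVP, 3.0 kcal/mol apart; with the median added 63.5 kcal/mol, 1.4 kcal/mol apart: within the allowance; that allowance is the span's longer side from the median: a step can lie beyond the end nearer the median and within the allowance. The 76 steps counted include this step.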